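The diene `[CH2:3]=[CH:1]/[CH:5]=[CH:9]/C` is a chain of four carbons, C3, C1, C5 and C9, and a methyl group sits on C9, while C3 is an unsubstituted methylene end. In the quinone `O=C1C=CC(=O)[C:7](Cl)=[CH:8]1` the reacting double bond is C7-C8. C7 bears the chlorine, C8 bears a hydrogen, and each of these two carbons stands next to a carbonyl group of the ring. As drawn, C3-C7 forms and C9-C8 forms, so a new six-membered ring is fused onto the quinone ring in `C[C@H:9]1[CH:5]=[CH:1][CH2:3][C@@:7]2(Cl)C(=O)C=CC(=O)[C@@H:8]12`. Within the diene, C1-C5 rises to a double bond, while C3-C1 and C5-C9 drop to single bonds, as does C7-C8 in the quinone. The saddle point is endo, and its reacting atoms form a ring of six.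

The forecaster reasoned that two carbonyl groups conjugated to the reacting carbons should make the quinone a reactive partner, and that the chlorine would add an inductive pull. It thought that the methyl group would make the diene richer in electrons. The forecaster judged that the chlorinated carbon, which has to become quaternary, should cost something extra at the saddle point. For the reaction energy, the forecaster argued that the exchange of two pi bonds for two sigma bonds should release much energy, and that the loss of conjugation on one side of the quinone would take some of it back.

How high is the climb? Throughout, energies are given in electronic energy at ωB97M-V/def2-TZVP//B3LYP-D3(BJ)/def2-SVP in the gas phase, unless something else is named, and a barrier is counted from the separated molecules. The computed saddle point has a barrier in electronic energy above the separated molecules at ωB97M-V/def2-TZVP//B3LYP-D3(BJ)/def2-SVP in the gas phase that comes to 13.2 kcal/mol. On this quantity, the blind forecast of 15.5 kcal/mol for the barrier in electronic energy above the separated molecules at ωB97M-V/def2-TZVP//B3LYP-D3(BJ)/def2-SVP in the gas phase lies 2.3 kcal/mol over the calculated value. The product side is described by a reaction energy in electronic energy between the separate, relaxed molecules of the two sides at ωB97M-V/def2-TZVP//B3LYP-D3(BJ)/def2-SVP in the gas phase that comes to -42.6 kcal/mol. The blind forecast of -36.0 kcal/mol for the reaction energy in electronic energy between the separate, relaxed molecules of the two sides at ωB97M-V/def2-TZVP//B3LYP-D3(BJ)/def2-SVP in the gas phase lies 6.6 kcal/mol over the calculated value.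

The same saddle point can also be counted from another starting point. From there the calculation finds a barrier in electronic energy above the complex of the two partners at ωB97M-V/def2-TZVP//B3LYP-D3(BJ)/def2-SVP in the gas phase that comes to 17.6 kcal/mol. At the level of the geometries, counted from the complex of the two partners the barrier in electronic energy at B3LYP-D3(BJ)/def2-SVP in the gas phase is 8.3 kcal/mol higher than counted from the separated molecules. One caution: in a basis of this size each partner borrows the other's basis functions once the two are close, which lowers the complex and the transition state by a few kcal/mol against the separated molecules (basis-set superposition).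

Next comes the level of theory on fixed geometries: keeping the structures of the saddle point and of the minima on both sides as B3LYP-D3(BJ)/def2-SVP gave them, the barrier in electronic energy above the separated molecules in the gas phase is 6.4 kcal/mol at B3LYP-D3(BJ)/def2-SVP, 21.0 kcal/mol at B3LYP/6-31G(d), 6.3 kcal/mol at B3LYP-D3(BJ)/6-31G(d), 12.6 kcal/mol at ωB97X-D/6-311+G(d,p) and 13.2 kcal/mol at ωB97M-V/def2-TZVP. Against the geometry's own level, going from B3LYP-D3(BJ)/def2-SVP to B3LYP/6-31G(d)//B3LYP-D3(BJ)/def2-SVP, in electronic energy in the gas phase, raises the barrier, counted from the separated molecules, by 14.6 kcal/mol. With the dispersion term kept, going from B3LYP-D3(BJ)/def2-SVP to B3LYP-D3(BJ)/6-31G(d)//B3LYP-D3(BJ)/def2-SVP, in electronic energy in the gas phase, moves the barrier, counted from the separated molecules, by 0.1 kcal/mol, which counts as about the same. For the range-separated functional, going from B3LYP-D3(BJ)/def2-SVP to ωB97X-D/6-311+G(d,p)//B3LYP-D3(BJ)/def2-SVP, in electronic energy in the gas phase, raises the barrier, counted from the separated molecules, by 6.2 kcal/mol.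

The medium is varied at the end. For acetonitrile, going from the gas phase to a conductor-like polarizable continuum model of acetonitrile at B3LYP-D3(BJ)/def2-SVP, in electronic energy, lowers the barrier, counted from the separated molecules, by 1.3 kcal/mol, whereas going from the gas phase to the SMD (solvation model based on density) continuum model of acetonitrile at B3LYP-D3(BJ)/def2-SVP, in electronic energy, moves the barrier, counted from the separated molecules, by 0.4 kcal/mol, which counts as about the same. For toluene, going from the gas phase to a conductor-like polarizable continuum model of toluene at B3LYP-D3(BJ)/def2-SVP, in electronic energy, moves the barrier, counted from the separated molecules, by 0.7 kcal/mol, which counts as about the same, and going from the gas phase to the SMD (solvation model based on density) continuum model of toluene at B3LYP-D3(BJ)/def2-SVP, in electronic energy, moves the barrier, counted from the separated molecules, by 0.7 kcal/mol, which counts as about the same.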